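What sits on the reacting atoms in `C[CH:4]=[N+:5]=[N-:7].CCO[C:8]#[CH:3]>>CCO[C:8]1=[CH:3][N:7]=[N:5][C@@H:4]1C`? C4 carries a methyl group and a hydrogen, C8 carries the ethoxy group through its oxygen, and C3 carries a hydrogen.

As drawn, from left to right, this step is a 1,3-dipolar cycloaddition of a diazo compound to an alkyne.

Two bonds form, C4-C8 and N7-C3, and a ring of five atoms closes. C4-N5 drops to a single bond, and C8-C3 drops to a double bond.

What should such a step cost? The forecaster reasoned that the ethoxy group would donate into the alkyne. It thought this alkyne would make a poor partner for a nucleophilic diazo compound in orbital energy gap. The forecaster expected a barrier somewhat above that of a simple alkyne. The methyl group on C4 should help somewhat by raising the donor level of the dipole.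

What should the step release? The reaction energy should be negative, because pi bonds would be traded for two new sigma bonds. The forecaster reasoned that the ethoxy group would stabilize the product from its double-bond carbon. It judged that the saturated C4 would deny the product some extra stabilization.

A barrier means nothing until its terms are fixed. For a start, what follows is electronic energy at ωB97M-V/def2-TZVP on geometries from B3LYP-D3(BJ)/def2-SVP in the gas phase, with each barrier counted from the separated molecules, wherever nothing else is named.

How high is the saddle point on those terms? The calculation gives a barrier of 12.5 kcal/mol in electronic energy above the separated molecules at ωB97M-V/def2-TZVP//B3LYP-D3(BJ)/def2-SVP in the gas phase.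

The blind forecast of 15.0 kcal/mol for the barrier in electronic energy above the separated molecules at ωB97M-V/def2-TZVP//B3LYP-D3(BJ)/def2-SVP in the gas phase proved 2.5 kcal/mol too high.

Is that bare figure the one to trust? The zero-point correction comes next, with a barrier of 13.6 kcal/mol in electronic energy with zero-point energy above the separated molecules at ωB97M-V/def2-TZVP//B3LYP-D3(BJ)/def2-SVP in the gas phase.

And enthalpy? At B3LYP-D3(BJ)/def2-SVP in the gas phase, enthalpy in place of electronic energy moves the barrier, counted from the separated molecules, by 0.4 kcal/mol: the two values count as about the same.

Free energy is the next question, and the harmonic treatment yields a barrier of 26.0 kcal/mol in free energy (harmonic, 1 atm) above the separated molecules at ωB97M-V/def2-TZVP//B3LYP-D3(BJ)/def2-SVP in the gas phase.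

Do the low modes matter? Their treatment after Grimme yields a barrier of 26.4 kcal/mol in free energy (low modes after Grimme, 1 atm) above the separated molecules at ωB97M-V/def2-TZVP//B3LYP-D3(BJ)/def2-SVP in the gas phase.

One choice remains open. The standard state of a free energy is the reference at which every species is counted, and for a dissolved species that reference is a fixed concentration, where a gas is referred to a fixed pressure.

On that footing the harmonic treatment stands at a barrier of 24.1 kcal/mol in free energy (harmonic, 1 M) above the separated molecules at ωB97M-V/def2-TZVP//B3LYP-D3(BJ)/def2-SVP in the gas phase.

The treatment after Grimme stands at a barrier of 24.5 kcal/mol in free energy (low modes after Grimme, 1 M) above the separated molecules at ωB97M-V/def2-TZVP//B3LYP-D3(BJ)/def2-SVP in the gas phase.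

Where does the step lead?

The step has a reaction energy of -60.5 kcal/mol in electronic energy between the minima at the two ends of the path at B3LYP-D3(BJ)/def2-SVP in the gas phase.

It also has a reaction energy of -64.4 kcal/mol in electronic energy between the minima at the two ends of the path at ωB97M-V/def2-TZVP//B3LYP-D3(BJ)/def2-SVP in the gas phase.

It further has a reaction energy of -68.4 kcal/mol in electronic energy between the separate, relaxed molecules of the two sides at ωB97M-V/def2-TZVP//B3LYP-D3(BJ)/def2-SVP in the gas phase.

The blind forecast of -50.0 kcal/mol for the reaction energy in electronic energy between the separate, relaxed molecules of the two sides at ωB97M-V/def2-TZVP//B3LYP-D3(BJ)/def2-SVP in the gas phase proved 18.4 kcal/mol too high.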